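`CS(=O)(=O)/[CH:3]=[CH:4]/[CH:2]=[CH2:6].C[N:9]=[O:5]>>CS(=O)(=O)[C@@H:3]1[CH:4]=[CH:2][CH2:6][N:9](C)[O:5]1`

`[CH2:6]=[CH:2][CH:4]=[CH2:3].C[N:9]=[O:5]>>C[N:9]1[CH2:6][CH:2]=[CH:4][CH2:3][O:5]1`

Taken from left to right as drawn, the one reaction is a hetero-Diels-Alder reaction of a diene with a heterodienophile and so is the other.

The single change between the two structures stands on C3: the methylsulfonyl member has a methylsulfonyl group bonded there through sulfur, and the hydrogen member has a hydrogen atom in that place, which makes C3 a methylene end. On the left-hand side of each reaction stand two separate molecules: an open chain of four carbons, C3, C4, C2 and C6, with the double bonds C4-C3 and C6-C2, and a nitroso compound with a methyl group on N9 and the double bond N9-O5. On the right-hand side stands one molecule, a six-membered ring of C3, C4, C2, C6, N9 and O5. Two bonds are new there, C6-N9 and C3-O5. No link between two atoms is gone outright: C4-C3 and C6-C2 each drop to a single bond, N9-O5 drops to a single bond, and C2-C4 rises to a double bond. The changed group sits directly on an atom whose bonds change, on both sides of the arrow: on the left-hand side on C3 as a chain end, on the right-hand side on C3 as the ring carbon bonded to O5.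

Both reaction energies are defined alike: the difference between the separate, relaxed molecules of the two sides, with the left-hand side subtracted; lower means further towards the negative; at 1.0 kcal/mol or less apart, two reaction energies are too close to call; reactants and products keep the structures optimised at B3LYP-D3(BJ)/def2-SVP, at whichever level their energy is computed; neither the kind of energy nor the medium changes: each number is an electronic reaction energy in the gas phase. The reaction energies at M06-2X/def2-TZVP are -35.6 kcal/mol (the methylsulfonyl member) and -36.9 kcal/mol (the hydrogen member); the two differ by 1.3 kcal/mol, with the hydrogen member the lower. The methylsulfonyl member has a reaction energy of -34.2 kcal/mol at ωB97M-V/def2-TZVP, the hydrogen member one of -35.2 kcal/mol: too close to call, the difference being 1.0 kcal/mol. The difference, the hydrogen member's reaction energy less the methylsulfonyl member's, is what a formal exchange would cost or give: the hydrogen member's reaction forwards together with the methylsulfonyl member's backwards. On going from M06-2X/def2-TZVP to ωB97M-V/def2-TZVP the reaction energy of the methylsulfonyl member shifts by +1.4 kcal/mol, the one of the hydrogen member by +1.7 kcal/mol; the difference was -1.3 kcal/mol and becomes -1.0 kcal/mol: a change of 0.3 kcal/mol. In this class, where 527 pairs of 530 reactions are counted, a reaction energy shifts by 0.7 kcal/mol in the median, a difference by 0.2 kcal/mol (sizes only); eight in ten differences change by 0.5 kcal/mol at most; for the 373 pairs that can be ranked at M06-2X/def2-TZVP, the ranking at ωB97M-V/def2-TZVP is the same in 354, reversed in none and too close to call in 19; this pair was itself counted. Given a further pair from this class, no correction is applied: the difference at M06-2X/def2-TZVP is taken over at ωB97M-V/def2-TZVP, and eight times out of ten that misses by 0.5 kcal/mol or less; the ranking is kept in 354 of 373 ranked pairs; one reaction energy alone shifts by 0.7 kcal/mol in the median, at least double the 0.2 kcal/mol of a difference; the accuracy of either level is not what these counts test. This pair's own difference changes by 0.3 kcal/mol between the two settings, within the rule's 0.5 kcal/mol; at M06-2X/def2-TZVP the lower reaction energy belongs to the hydrogen member; at ωB97M-V/def2-TZVP the call is too close.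

How often such an estimate holds was counted on some computed cases of the class; for further cases it may hold less often.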